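What can be read off before anything is computed? The reaction as drawn is `C[C@@H:1](c1ccoc1)[OH:7].FC[CH:3]=[O:6]>>C[C:1](c1ccoc1)=[O:7].FC[CH2:3][OH:6]`. C1 carries a methyl group, the hydroxyl oxygen O7, the hydrogen H1 and a ring. C3 is the aldehyde carbon of `[O:6]=[CH:3]CF`, and it bears a fluoromethyl group. Bonds H1-C1 and O7-H7 break, while H1-C3 and H7-O6 form. C1-O7 rises to a double bond and C3-O6 drops to a single bond.

What differs between the two reactions? The alcohol `C[C@H:1]([OH:7])c1ccoc1` has the 3-furyl group on C1, and the alcohol `C[C@H](O)c1cccc(C(F)(F)F)c1` has the 3-(trifluoromethyl)phenyl group there. The aldehyde stays the same. The change therefore sits directly on an atom that loses a bond.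

What might that do? The forecaster pictured C1 losing electron density as H1 departs. It reasoned that the ring oxygen of the furan would feed density toward C1. The forecaster thought that the trifluoromethyl group would pull density away from C1. The forecaster concluded that the 3-furyl member would have the lower barrier, and it guessed a figure for the gap.

To test that, an energy scale has to be fixed: here the level is ωB97M-V/def2-TZVP//B3LYP-D3(BJ)/def2-SVP in the gas phase, energies are told in electronic energy and a barrier is measured from the separated molecules, save where something else is named. Now the ordering of the two members. The blind forecast that the 3-furyl member would have the lower barrier holds: the barrier in electronic energy above the separated molecules at ωB97M-V/def2-TZVP//B3LYP-D3(BJ)/def2-SVP in the gas phase for the 3-(trifluoromethyl)phenyl member, 23.9 kcal/mol, is higher than that for the 3-furyl member, 22.2 kcal/mol. The blind forecast of 1.5 kcal/mol for the gap by which the 3-furyl member would lie below the other, both barriers taken in electronic energy above the separated molecules at ωB97M-V/def2-TZVP//B3LYP-D3(BJ)/def2-SVP in the gas phase, came out 0.2 kcal/mol too small, which counts as a hit. What, then, does the exchange of the ring do to the barrier? The barrier in electronic energy above the separated molecules at ωB97M-V/def2-TZVP//B3LYP-D3(BJ)/def2-SVP in the gas phase of the 3-furyl member lies 1.7 kcal/mol below that of the 3-(trifluoromethyl)phenyl member.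

The transition states come next, and by bond order is meant the Wiberg bond order in the IAO basis, at B3LYP-D3(BJ)/def2-SVP. The bonds to question now are those of H1, which leaves the carbon bearing the changed ring. H1-C1 and H1-C3 are about equally far along at the transition state of the 3-furyl member, and H1-C1 and H1-C3 are about equally far along at the transition state of the 3-(trifluoromethyl)phenyl member. And the hydrogen moving between the two oxygens? At the transition state of the 3-furyl member, H7-O6 and O7-H7 are about equally far along, and H7-O6 and O7-H7 are about equally far along at the transition state of the 3-(trifluoromethyl)phenyl member. Where on the path does each saddle point stand? The transition state is central in both members. How do the members compare in their distances and their progress? The two members are about the same in the H1-C3 distance, the H7-O6 distance, the H1-C1 distance, the O7-H7 distance, the mean share of their change in bond order that the four forming and breaking bonds have made and the synchronicity, all at the transition state.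

Where does each reaction end? The reaction energy in electronic energy between the separate, relaxed molecules of the two sides at ωB97M-V/def2-TZVP//B3LYP-D3(BJ)/def2-SVP in the gas phase for the 3-furyl member, -10.9 kcal/mol, is lower than that for the 3-(trifluoromethyl)phenyl member, -8.9 kcal/mol. One check remains: what does the level used for the geometries give for the two barriers? The barrier in electronic energy above the separated molecules at B3LYP-D3(BJ)/def2-SVP in the gas phase for the 3-(trifluoromethyl)phenyl member, 13.2 kcal/mol, is higher than that for the 3-furyl member, 12.0 kcal/mol.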